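`C/[N:3]=[C:7](\C(F)(F)F)[O:8][c:2]1ccc(C=O)cc1`

Both reactants share one reacting core: the ring carbon C2 is bonded to O8, O8 is bonded to C7, and C7 carries a trifluoromethyl group and a double bond to N3, which bears a methyl group. In the step, C2-N3 forms and C2-O8 breaks, while O8-C7 rises to a double bond and C7-N3 drops to a single bond. The ring thereby passes from oxygen to nitrogen. The formyl member starts from `C/[N:3]=[C:7](/[O:8][c:2]1ccc(C=O)cc1)C(F)(F)F` and gives `C[N:3]([C:7](=[O:8])C(F)(F)F)[c:2]1ccc(C=O)cc1`; the ethoxy member starts from `CCOc1cc[c:2]([O:8]/[C:7](=[N:3]/C)C(F)(F)F)cc1` and gives `CCOc1cc[c:2]([N:3](C)[C:7](=[O:8])C(F)(F)F)cc1`. The one change lies on the ring: at the position across from C2, the formyl member has a formyl group and the ethoxy member an ethoxy group. This group stands on no atom that gains or loses a bond and next to none of them; the ring separates it from C2.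

The forecaster reasoned that N3 would attack C2 and that negative charge would build up at C2 as the oxygen departed. The forecaster expected the formyl group to take up that charge and, mistakenly, to make the departing oxygen a better leaving group; the formyl group is on the ring that the oxygen leaves, and the leaving group is the same in both members. The ethoxy group was expected to push electron density into the ring, to oppose that charge and, by the same mistake, to make the oxygen a poorer leaving group. The forecaster concluded that the formyl member would have the lower barrier, and it judged the width of the gap.

Barriers are counted from the reactant at its lowest located minimum; unless something else is named they are given in electronic energy, in the gas phase, at ωB97M-V/def2-TZVP//B3LYP-D3(BJ)/def2-SVP. The blind forecast that the formyl member would have the lower barrier holds: the barrier in electronic energy above the reactant at its lowest located minimum at ωB97M-V/def2-TZVP//B3LYP-D3(BJ)/def2-SVP in the gas phase for the ethoxy member, 46.1 kcal/mol, is higher than that for the formyl member, 40.4 kcal/mol. On the size of the separation, the blind forecast of 5.0 kcal/mol for the gap by which the formyl member would lie below the other, both barriers taken in electronic energy above the reactant at its lowest located minimum at ωB97M-V/def2-TZVP//B3LYP-D3(BJ)/def2-SVP in the gas phase, came out 0.7 kcal/mol too small, which counts as a hit. Across the pair, the barrier in electronic energy above the reactant at its lowest located minimum at ωB97M-V/def2-TZVP//B3LYP-D3(BJ)/def2-SVP in the gas phase of the formyl member lies 5.7 kcal/mol below that of the ethoxy member.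

Now the transition states of the two members. Bond orders are Wiberg bond orders in the IAO basis, at B3LYP-D3(BJ)/def2-SVP. For the breaking bond C2-O8, the share of its change in bond order that C2-O8 has made at the transition state of the formyl member, 43%, is smaller than that at the transition state of the ethoxy member, 50%. At the transition state of the ethoxy member, C2-O8 and C2-N3 are about equally far along. With the forming bond C2-N3 brought in, the two members are about the same in the mean share of their change in bond order that the two forming and breaking bonds have made, the share of its change in bond order that C2-N3 has made and the synchronicity, all at the transition state. As for the position on the path, the transition state is central in both members. Over the whole step, the reaction energy in electronic energy between the separate, relaxed molecules of the two sides at ωB97M-V/def2-TZVP//B3LYP-D3(BJ)/def2-SVP in the gas phase for the ethoxy member, -22.7 kcal/mol, is lower than that for the formyl member, -20.2 kcal/mol. Finally, the barrier in electronic energy above the reactant at its lowest located minimum at B3LYP-D3(BJ)/def2-SVP in the gas phase for the formyl member, 41.2 kcal/mol, is lower than that for the ethoxy member, 45.8 kcal/mol.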